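A: In `C=[C:6]=[N:3]/[N:9]=[CH:4]\N>>C=[C:6]1[N:3]=[N:9][CH:4]1N`, C4-C6 is the new bond. Nothing breaks outright. C4-N9 drops to a single bond, N3-C6 drops to a single bond, and N9-N3 rises to a double bond.

B: What stays in place?

A: In the drawing, C4 keeps its amino group and C6 keeps its methylene end. The atoms run C6, N3, N9, C4 in a row, so a bond between C4 and C6 closes a ring.

B: And the structure between the two ends of the path?

A: At the saddle point the reacting atoms C4, C6, N3 and N9 form a ring of four atoms. The saddle point and the minima on both sides were optimised at B3LYP-D3(BJ)/def2-SVP in the gas phase.

B: Two things are open, then. How high is the barrier for this step, and how far does that number differ from one level to another?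

A: Begin with the level of the geometries. Unless something else is named, an energy here is an electronic energy at B3LYP-D3(BJ)/def2-SVP in the gas phase, and a barrier is counted from the minimum at the reactant end of the path. For this step the calculation gives a barrier of 61.7 kcal/mol in electronic energy above the minimum at the reactant end of the path at B3LYP-D3(BJ)/def2-SVP in the gas phase. The same path carries a reaction energy of 18.0 kcal/mol in electronic energy between the minima at the two ends of the path at B3LYP-D3(BJ)/def2-SVP in the gas phase.

B: What does B3LYP/def2-SVP give as a single point?

A: The single points return a barrier of 62.7 kcal/mol in electronic energy above the minimum at the reactant end of the path at B3LYP/def2-SVP//B3LYP-D3(BJ)/def2-SVP in the gas phase. For the two ends of the path they yield a reaction energy of 18.9 kcal/mol in electronic energy between the minima at the two ends of the path at B3LYP/def2-SVP//B3LYP-D3(BJ)/def2-SVP in the gas phase.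

B: What does the dispersion term do to the barrier?

A: At B3LYP-D3(BJ)/def2-SVP, in electronic energy, the D3(BJ) dispersion term moves the barrier, counted from the minimum at the reactant end of the path, by 1.0 kcal/mol, which counts as about the same.

B: And the remaining level, ωB97M-V/def2-TZVP, again on those structures?

A: Its single points come to a barrier of 61.0 kcal/mol in electronic energy above the minimum at the reactant end of the path at ωB97M-V/def2-TZVP//B3LYP-D3(BJ)/def2-SVP in the gas phase. For the two ends of the path the figure is a reaction energy of 11.8 kcal/mol in electronic energy between the minima at the two ends of the path at ωB97M-V/def2-TZVP//B3LYP-D3(BJ)/def2-SVP in the gas phase.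

B: How far does that barrier stand from the one at the level of the geometries?

A: Set against B3LYP-D3(BJ)/def2-SVP, ωB97M-V/def2-TZVP//B3LYP-D3(BJ)/def2-SVP moves the barrier, counted from the minimum at the reactant end of the path, by 0.7 kcal/mol, which counts as about the same, both in electronic energy in the gas phase.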